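What can be read off the drawings before any number? The methoxy reaction is `CO/[CH:7]=[CH:2]/[CH:4]=[CH2:1].C=CC(=O)[CH:9]=[CH2:8]>>C=CC(=O)[C@H:9]1[CH2:1][CH:4]=[CH:2][C@@H:7](OC)[CH2:8]1`. Its chloro counterpart swaps one group: the diene `[CH2:1]=[CH:4]/[CH:2]=[CH:7]/OC` gives way to the diene `[CH2:1]=[CH:4]/[CH:2]=[CH:7]/Cl`, and the ketone `C=CC(=O)[CH:9]=[CH2:8]` is the partner in both. Two bonds form, C1-C9 and C7-C8, and the six-membered ring of the product closes through them. C1 and C7 are the two ends of the diene. C8 and C9 are the two carbons of one vinyl arm of the ketone, and C9 is the one joined to the carbonyl carbon. C7 carries the group that varies, methoxy in one member and chloro in the other. The group sits directly on an atom that gains a bond, and C1 at the other end of the diene bears hydrogens alone.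

What should such a swap do? The forecaster reasoned that a methoxy group on C7 would be a strong pi donor, raising the highest occupied orbital of its diene. That should tighten the pairing with the ketone and should lower the barrier. The forecaster judged that the chloro group would be a weaker pi donor and would also withdraw electron density. The forecaster expected the methoxy member to have the lower barrier, and it guessed the size of the gap too.

Energies are given in electronic energy at ωB97M-V/def2-TZVP//B3LYP-D3(BJ)/def2-SVP in the gas phase, unless something else is named, and a barrier is counted from the separated molecules. The blind forecast that the methoxy member would have the lower barrier does not hold: the barrier in electronic energy above the separated molecules at ωB97M-V/def2-TZVP//B3LYP-D3(BJ)/def2-SVP in the gas phase for the methoxy member, 16.5 kcal/mol, is higher than that for the chloro member, 15.4 kcal/mol. As for the size of the separation, the blind forecast of 3.0 kcal/mol for the gap by which the methoxy member would lie below the other, both barriers taken in electronic energy above the separated molecules at ωB97M-V/def2-TZVP//B3LYP-D3(BJ)/def2-SVP in the gas phase, came out 4.1 kcal/mol too large. Between the two members, the barrier in electronic energy above the separated molecules at ωB97M-V/def2-TZVP//B3LYP-D3(BJ)/def2-SVP in the gas phase of the chloro member lies 1.1 kcal/mol below that of the methoxy member.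

A barrier is one number; what has to be known next is how each transition state is built. Charges are IAO charges and bond orders are Wiberg bond orders in the IAO basis, at B3LYP-D3(BJ)/def2-SVP. The group stands on C7. Does the new bond at that carbon differ between the members, and do C1 and C9 carry different charges? The two members are about the same in the C7-C8 distance, the charge on C1 and the charge on C9, all at the transition state.

That leaves the other new bond, at the end of the diene that carries no group. How long is C1-C9 in each? C1-C9 at the transition state of the chloro member, 2.44 Å, is longer than that bond at the transition state of the methoxy member, 2.32 Å. How do the two new bonds compare inside each member? C1-C9 at the transition state of the methoxy member, 2.32 Å, is longer than C7-C8, 2.09 Å, and C7-C8 at the transition state of the chloro member, 2.10 Å, is shorter than C1-C9, 2.44 Å. At the transition state of the chloro member, C7-C8 is further along than C1-C9. Where do both stand on the path as a whole? The transition state is early in both members.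

What of the carbon that holds the group itself? The charge on C7 at the transition state of the methoxy member, 0.10 e, is more positive than that at the transition state of the chloro member, -0.11 e. Its partner across the new bond is C8, and the charge on C8 at the transition state of the chloro member, -0.24 e, is more positive than that at the transition state of the methoxy member, -0.27 e.

Where does the step end? The reaction energy in electronic energy between the separate, relaxed molecules of the two sides at ωB97M-V/def2-TZVP//B3LYP-D3(BJ)/def2-SVP in the gas phase for the methoxy member, -41.6 kcal/mol, is higher than that for the chloro member, -46.4 kcal/mol. Does the order of the barriers hang on the energy method? The barrier in electronic energy above the separated molecules at B3LYP-D3(BJ)/def2-SVP in the gas phase for the chloro member, 8.9 kcal/mol, is lower than that for the methoxy member, 10.5 kcal/mol.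

Does the barrier go along with the C1-C9 distance at the transition state?

In this pair the lower barrier in electronic energy above the separated molecules at ωB97M-V/def2-TZVP//B3LYP-D3(BJ)/def2-SVP in the gas phase goes with the longer C1-C9 distance at the transition state.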